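The forecaster had before it only the drawn structures, the list of bonds that change, and the question asked; it had no energy, no geometry and no bond order from any calculation. What the drawing offers is this. The reactant `N[C:9](=O)[N+:7]([C:5](=[CH2:8])[CH2-:1])=[CH2:6]` carries a formal negative charge on the methylene carbon C1 and a formal positive charge on N7. The carbamoyl carbon C9 is attached to N7, and N7 is linked to C1 through C5. In the product `N[C:9](=O)[CH2:1][C:5](=[CH2:8])[N:7]=[CH2:6]` the carbamoyl group stands on C1, and neither formal charge remains. C1-C9 forms and C9-N7 breaks, and the reacting atoms C1, C5, N7 and C9 make up a ring of four atoms at the transition state.

From this the forecaster reasoned that C1 would be a strongly nucleophilic carbon despite the spreading of its charge over the neighbouring atoms. It reasoned that C9 should be a highly electrophilic carbonyl carbon, since it sits on a cationic nitrogen. The forecaster argued that a step removing both charges should release much energy. Such a step, with a good nucleophile and a good electrophile, was expected to pass through an early transition state. The forecaster judged that the main cost would lie in bringing C1 and C9 together within the four-membered arrangement and in twisting the conjugated iminium unit. At an early transition state the new bond was expected to be still long. The forecaster thought that the breaking bond would be only somewhat stretched from its starting length, since the nitrogen should let the acyl group go readily.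

Geometry comes before energy. The calculation gives C9-N7 at 1.46 Å at the reactant end of the path, and at the saddle point it gives 2.15 Å for C1-C9 and 1.62 Å for C9-N7 at the transition state. The new bond ends as C1-C9 at 1.54 Å at the product end of the path. The saddle point carries a single imaginary frequency of 388i cm-1, and the path has a single stage. For what is meant by the electronic measures, charges are IAO charges and bond orders are Wiberg bond orders in the IAO basis, at B3LYP-D3(BJ)/def2-SVP. By these measures the calculation gives a bond order of 0.38 for C1-C9 at the transition state and a bond order of 0.68 for C9-N7. Expressed as progress, on average the two forming and breaking bonds stand at 33% of their change in bond order. The charge on the attacking carbon can be read at two points: the calculation gives C1 with a charge of -0.43 e at the reactant end of the path and C1 with a charge of -0.46 e at the transition state.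

The question of height needs a convention: the level is M06-2X/def2-TZVP//B3LYP-D3(BJ)/def2-SVP in the gas phase and the energies are given in electronic energy, unless something else is named; a barrier is counted from the minimum at the reactant end of the path. The calculation gives a reaction energy of -51.5 kcal/mol in electronic energy between the minima at the two ends of the path at M06-2X/def2-TZVP//B3LYP-D3(BJ)/def2-SVP in the gas phase. As to how the height depends on the functional, on this one geometry the barrier in electronic energy above the minimum at the reactant end of the path in the gas phase comes to 17.0 kcal/mol at B3LYP-D3(BJ)/def2-SVP, 13.8 kcal/mol at ωB97M-V/def2-TZVP and 15.1 kcal/mol at M06-2X/def2-TZVP.

The guesses can now be taken one at a time. On the height of the saddle point, the blind forecast of 14.0 kcal/mol for the barrier in electronic energy above the minimum at the reactant end of the path at M06-2X/def2-TZVP//B3LYP-D3(BJ)/def2-SVP in the gas phase came out 1.1 kcal/mol too low, which counts as a hit. On its place along the path, the blind forecast that the transition state would be early holds: the transition state is early. On the new bond, the blind forecast of 2.25 Å for C1-C9 at the transition state came out 0.10 Å too long, which counts as a hit. On the bond to nitrogen, the forecast of 1.60 Å for C9-N7 came out 0.02 Å too short, which counts as a hit.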